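Here is all you get on the board today, so read it with me: `CC(=O)OC[C@H:9]([C:7]#[C:5]C)[O:4][S:1]C>>CC(=O)OC[CH:9]=[C:7]=[C:5](C)[S@@:1](C)=[O:4]`. The forecaster thought at once of a single concerted shift. S1 would swing onto the far alkyne carbon C5 as the bond between C9 and O4 let go, and the triple bond would relax into an allene.

The step drawn here, read from left to right, is a [2,3]-sigmatropic rearrangement of a propargylic sulfenate to an allenyl sulfoxide.

What can you read off the drawing yourself? On the left, O4 sits between C9 and S1. C9 carries the acetoxymethyl group and is joined to the alkyne carbon C7, and C5 at the other alkyne end carries a methyl group. S1 carries a methyl group as well. On the right, S1 is bonded to C5 and doubly bonded to O4, and C5, C7 and C9 make up the allene. So C5-S1 forms and C9-O4 breaks. O4-S1 rises to a double bond, C7-C9 gains double-bond character, and C5-C7 goes from triple to double.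

What height would you give the climb? The forecaster reasoned that no charged intermediate would be involved. It argued that a weak sulfur-oxygen single bond would be traded for a strong sulfur-oxygen double bond. The forecaster assumed that the sulfur lone pair would act as the nucleophile. The small methyl group on S1 should not hinder its approach. The acetoxymethyl group was expected to have a small effect overall. The forecaster reasoned that the methyl group on C5 would add a little hindrance at the site of attack, and that it would also stabilize the developing allene. The forecaster inferred its barrier from these points.

And the transition state? The forecaster reasoned that a clearly exergonic step should have a transition state that is not late. It argued that the cyclic geometry of five atoms would force both bond changes to go on at once, and it judged the transition state to be central. The forecaster expected the forming carbon-sulfur bond to be long because of the large sulfur atom, and it expected the breaking carbon-oxygen bond to be already stretched from its normal length.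

Now open the calculation. What follows is free energy (harmonic, 1 M) at ωB97M-V/def2-TZVP on geometries from B3LYP-D3(BJ)/def2-SVP in the gas phase, with each barrier counted from the reactant at its lowest located minimum, wherever nothing else is named.

How high is the climb? The calculation finds a barrier that comes to 23.3 kcal/mol in free energy (harmonic, 1 M) above the reactant at its lowest located minimum at ωB97M-V/def2-TZVP//B3LYP-D3(BJ)/def2-SVP in the gas phase. The blind forecast of 19.0 kcal/mol for the barrier in free energy (harmonic, 1 M) above the reactant at its lowest located minimum at ωB97M-V/def2-TZVP//B3LYP-D3(BJ)/def2-SVP in the gas phase came out 4.3 kcal/mol too low.

And where does the step come to rest? Across the whole step you have a reaction energy that comes to -1.4 kcal/mol in free energy (harmonic, 1 M) between the reactant and the product, each at its lowest located minimum at ωB97M-V/def2-TZVP//B3LYP-D3(BJ)/def2-SVP in the gas phase. At this level the step is less exergonic than the forecaster expected.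

Now stand at the saddle point itself. It has a single imaginary frequency of 259i cm-1, and along the path the bonds change in one stage. What does that motion involve? Of the stretching of the two forming and breaking bonds in the imaginary mode, C5-S1 makes up 46%.

How long is the new bond? The path gives a C5-S1 distance of 1.85 Å at the product end of the path. The optimised saddle point has a C5-S1 distance of 2.38 Å at the transition state. The forecast of 2.40 Å for C5-S1 came out 0.02 Å too long, which counts as a hit.

Turn to the bond that breaks, which starts from a C9-O4 distance of 1.43 Å at the reactant end of the path. The saddle point has a C9-O4 distance of 1.99 Å at the transition state. The forecast of 2.00 Å for C9-O4 came out 0.01 Å too long, which counts as a hit.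

What happens to the electrons meanwhile? The charges are IAO charges and the bond orders are of Wiberg's kind, in the IAO basis, at B3LYP-D3(BJ)/def2-SVP. Look at the sulfur and oxygen pair. S1 carries 0.33 e on S1 at the reactant end of the path and 0.68 e on S1 at the transition state. O4 carries -0.50 e on O4 at the reactant end of the path and -0.68 e on O4 at the transition state. Now the carbon atoms at the two ends of the chain. C9 has 0.08 e on C9 at the reactant end of the path and -0.03 e on C9 at the transition state, and C5 has -0.02 e on C5 at the reactant end of the path and -0.05 e on C5 at the transition state.

How far have the bonds come? The saddle point shows a C5-S1 bond order of 0.35 and a C9-O4 bond order of 0.39. Around them you find a C7-C9 bond order of 1.43, an O4-S1 bond order of 1.15 and a C5-C7 bond order of 2.32. For the two drawn changes, C5-S1 stands at 43% of its change in bond order, and C9-O4 stands at 59% of its change in bond order. The two forming and breaking bonds have made 51% of their change in bond order on average. The blind forecast that the transition state would be central holds: the transition state is central.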